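In `C[C:10](=[O:5])[CH:8]=[C:2]=[O:1].Fc1ccc([CH:9]=[O:6])cc1>>C[C:10]1=[CH:8][C:2](=[O:1])[O:6][C@H:9](c2ccc(F)cc2)[O:5]1`, the bonds that have to be made are O5-C9 and C2-O6, and none has to be broken outright. As drawn, from left to right, this step is a [4+2] cycloaddition of an alpha-oxoketene with a carbonyl compound to a 1,3-dioxin-4-one. On the left stand two separate molecules. The alpha-oxoketene `C[C:10](=[O:5])[CH:8]=[C:2]=[O:1]` carries a methyl group and a double bond to O5 on C10; C10 is singly bonded to C8, a carbon with one hydrogen, and C8 is double-bonded to C2, which is double-bonded in turn to O1. The carbonyl compound `Fc1ccc([CH:9]=[O:6])cc1` is an aldehyde: C9 bears one hydrogen and a benzene ring and is double-bonded to O6, and a fluorine atom stands para to C9 on that ring. The right side is one molecule with a six-membered ring, `C[C:10]1=[CH:8][C:2](=[O:1])[O:6][C@H:9](c2ccc(F)cc2)[O:5]1`. The ring runs from C10 through C8, C2, O6 and C9 to O5, which closes it back onto C10. Each of O5-C10, C8-C2 and C9-O6 drops to a single bond, and C10-C8 rises to a double bond. C2 stands in the product as a carbonyl carbon, with O1 outside the ring and C8 and O6 as its other neighbours. C9 is an acetal carbon, bonded to O5, O6, one hydrogen and the fluorinated benzene ring, and the product is drawn with one defined configuration at this stereocentre; neither reactant has one. A reaction energy is the difference between the separate, relaxed molecules of the two sides; one set of geometries, optimised at B3LYP-D3(BJ)/def2-SVP, serves both levels; electronic energies in the gas phase are used throughout. This step's reaction energy is -29.1 kcal/mol at M06-2X/def2-TZVP and -27.4 kcal/mol at ωB97M-V/def2-TZVP; the shift is +1.7 kcal/mol. In this class, with 473 steps counted, shifts run from +1.2 kcal/mol to +2.5 kcal/mol in eight cases of ten, with a median of +1.9 kcal/mol; this step, one of those counted, lies inside that span. With a further step of this class in hand, add 1.9 kcal/mol to its reaction energy at M06-2X/def2-TZVP to estimate the one at ωB97M-V/def2-TZVP, allowing 0.7 kcal/mol (how far that span reaches from its median); the margin is on the shift between the two levels alone, not on how accurate either level is. Worked on this step, -29.1 kcal/mol plus 1.9 kcal/mol makes -27.2 kcal/mol; at ωB97M-V/def2-TZVP the calculation gives -27.4 kcal/mol, 0.2 kcal/mol away, inside the margin.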